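Notes to self on a methane loss from an acyl hydrazide. What the forecaster could see: the drawn structures, the list of bonds that change, and the method and medium asked for. What it could not see: any number of the calculation, whether a length, a bond order or an energy.

The reaction is `CN(N)[NH:4][C:7](=O)[CH3:1]>>CN(N)[N:4]=[C:7]=O.[CH4:1]`. The reactant `[CH3:1][C:7](=O)[NH:4]N(C)N` carries an acetyl group on N4, and N4 also bears H4. In the products, `CN(N)[N:4]=[C:7]=O` and `[CH4:1]`, the methyl carbon C1 has the former H4 on it and is gone from C7. Reading the drawn structures: C1-H4 forms, N4-H4 breaks, C1-C7 breaks, and N4-C7 rises to a double bond. The four reacting atoms C1, H4, N4 and C7 make a ring of four at the saddle point. The carbonyl oxygen is drawn with a double bond on both sides.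

Now the forecast. The forecaster reasoned that a hydrogen handed between two atoms that are not bonded to each other should be costly. It reasoned that the small ring would force poor orbital overlap, so that the barrier should lie high above what the products cost. The forecaster thought the nitrogen substituent on N4 might help the developing product a little, but it expected no relief from that at the transition state. On geometry, the forecaster pictured H4 somewhere between N4 and C1 and expected it to sit closer to nitrogen. It reasoned that the new bond to carbon would be made late compared with the loosening of the bond to nitrogen, so that C1-H4 should still be the longer of the two. The forecaster judged that bond making and bond breaking would both be about equally advanced, and it concluded that the transition state should be central.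

Next, the calculation, geometry before anything else. The saddle point shows lengths of 1.37 Å for C1-H4 and 1.34 Å for N4-H4 and 2.00 Å for C1-C7 at the transition state. For everything on bonding I need the convention: the bond orders are of Wiberg's kind, in the IAO basis and the charges are IAO charges, at B3LYP-D3(BJ)/def2-SVP on the data set's geometries. The calculation gives a bond order of 0.38 for C1-H4 at the transition state, a bond order of 0.38 for N4-H4 and a bond order of 0.41 for C1-C7. The bond inside the ring that stays has a bond order of 1.49 for N4-C7. On how far each has come: C1-H4 has made 39% of its change in bond order, and N4-H4 has made 58% of its change in bond order. For the carbon-carbon bond, C1-C7 has made 58% of its change in bond order. On the two breaking bonds: at the transition state, N4-H4 and C1-C7 are about equally far along. Averaged, the three forming and breaking bonds have made 51% of their change in bond order on average at the transition state, and the calculation gives a synchronicity of 0.88 at the transition state. The charges in the ring come out as 0.28 e on H4 at the transition state and -0.61 e on C1. The other two ring atoms carry -0.34 e on N4 and 0.46 e on C7.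

Then the energies, and how they are counted: barriers are counted from the reactant as the data set optimised it on its own; unless something else is named they are given in electronic energy, in the gas phase, at B3LYP-D3/TZVP. The RGD1 data set reports no path followed from this saddle point at a DFT level; it assigned the saddle point to this reaction with a trained classifier; the energies, at B3LYP-D3/TZVP, are the set's own, and the bond orders and charges are ours, at B3LYP-D3(BJ)/def2-SVP on the set's geometries. For the forward step the calculation gives a barrier in electronic energy at B3LYP-D3/TZVP in the gas phase (above the reactant as the data set optimised it on its own) that comes to 83.3 kcal/mol. For the two sides set against each other it gives a reaction energy in electronic energy at B3LYP-D3/TZVP in the gas phase (between the molecules of the two sides, each as the data set optimised it on its own) that comes to 21.2 kcal/mol. For the way back it gives a reverse barrier in electronic energy at B3LYP-D3/TZVP in the gas phase (above the separate products, each as the data set optimised it on its own) that comes to 62.1 kcal/mol.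

Verdicts, item by item. On the barrier: the blind forecast of 78.0 kcal/mol for the barrier in electronic energy at B3LYP-D3/TZVP in the gas phase (above the reactant as the data set optimised it on its own) was 5.3 kcal/mol too low. On the new bond to carbon: the blind forecast of 1.50 Å for C1-H4 at the transition state was 0.13 Å too long, which counts as a hit. On the bond to nitrogen: the forecast of 1.30 Å for N4-H4 was 0.04 Å too short, which counts as a hit. On the position of the saddle point: the blind forecast that the transition state would be central holds: this is a central transition state.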